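The forecaster reasoned from the first look that the electronic nature of the two molecules would tell which new bond leads. The step as drawn is `Cl[C:7]([CH:3]=[C:6]=[O:5])=[O:4].C[C:1](c1cccc(C(F)(F)F)c1)=[O:2]>>C[C@@:1]1(c2cccc(C(F)(F)F)c2)[O:4][C:7](Cl)=[CH:3][C:6](=[O:5])[O:2]1`. The step drawn here, read from left to right, is a [4+2] cycloaddition of an alpha-oxoketene with a carbonyl compound to a 1,3-dioxin-4-one. Partner A is `[O:5]=[C:6]=[CH:3][C:7](=[O:4])Cl`, which bears C3, O4, O5, C6 and C7, and partner B is `C[C:1](=[O:2])c1cccc(C(F)(F)F)c1`, which bears C1 and O2. Two bonds form, O4-C1 and C6-O2. C1 carries the methyl group and the aryl ring with its trifluoromethyl group, while C7 carries the chlorine and C6 keeps O5 as the oxygen of its carbonyl group. C3 links C7 and C6 on both sides of the arrow. The product is drawn with a six-membered ring.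

The forecaster reasoned that the central ketene carbon C6 would be highly electrophilic and that the ketone oxygen O2 would be the nucleophilic end of partner B. It expected O2 to attack C6 as the dominant interaction, and O4 would then close onto C1. The distance C6-O2 should therefore be fairly short at the transition state, and the distance O4-C1 should be much longer. The forecaster judged that the trifluoromethyl-bearing ring would pull in opposing ways: it would slow the attack of O2 and it would help the closure at C1. It also reasoned that the cost of bringing two molecules together would weigh on the free-energy barrier. The forecaster concluded that the transition state would be central, since one bond would be well developed and the ring would still be open.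

The calculation locates a saddle point with a single imaginary frequency of 183i cm-1, and the path runs in one stage. Start with the bond between the ketone oxygen and the ketene carbon: the optimised structure has C6-O2 measuring 1.75 Å at the transition state. The forecast of 1.78 Å for C6-O2 came out 0.03 Å too long, which counts as a hit. The second distance to ask about runs from the acyl chloride oxygen to the ketone carbon, and the same structure has O4-C1 measuring 2.26 Å. The forecast of 2.35 Å for O4-C1 came out 0.09 Å too long, which counts as a hit. For comparison, the product end of the path has C6-O2 measuring 1.39 Å at the product end of the path and O4-C1 measuring 1.45 Å.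

A definition comes in here: by bond order is meant the Wiberg bond order in the IAO basis, by charge the IAO charge, at B3LYP-D3(BJ)/def2-SVP. How far have the bonds come at the saddle point? The structure has C6-O2 with a bond order of 0.46 at the transition state and O4-C1 with a bond order of 0.12. Among the bonds already present, it has C1-O2 with a bond order of 1.53, C3-C6 with a bond order of 1.36 and C7-C3 with a bond order of 1.27. C6-O2 stands at 48% of its change in bond order. O4-C1 stands at 14% of its change in bond order. On average the two forming bonds stand at 31% of their change in bond order. The blind forecast that the transition state would be central does not hold: this is an early transition state. Turning to the motion at the saddle point, of the stretching of the two forming bonds in the imaginary mode, C6-O2 makes up 72%.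

The energies come next. What follows is free energy (low modes after Grimme, 1 M) at ωB97M-V/def2-TZVP on geometries from B3LYP-D3(BJ)/def2-SVP in the gas phase wherever nothing else is named, with each barrier counted from the separated molecules. The electronic distortion energy of partner B at B3LYP-D3(BJ)/def2-SVP in the gas phase, 5.7 kcal/mol, is smaller than that of partner A, 22.0 kcal/mol. Against these distortions stands an electronic interaction energy of -27.7 kcal/mol between the two distorted partners at the transition state at B3LYP-D3(BJ)/def2-SVP in the gas phase. Among the frontier orbitals, the gap from the HOMO of partner B to the LUMO of partner A at B3LYP-D3(BJ)/def2-SVP, 4.8 eV, is smaller than the gap from the HOMO of partner A to the LUMO of partner B at B3LYP-D3(BJ)/def2-SVP, 5.8 eV. On the electron count, partner B has given up 0.26 e of charge at the transition state, and partner A has taken up 0.26 e of charge at the transition state. For the step as a whole, the calculation has a reaction energy of -1.3 kcal/mol in free energy (low modes after Grimme, 1 M) between the separate, relaxed molecules of the two sides at ωB97M-V/def2-TZVP//B3LYP-D3(BJ)/def2-SVP in the gas phase. What remains is the height of the saddle point. The barrier in free energy (low modes after Grimme, 1 M) above the separated molecules in the gas phase, always with the saddle point and the minima on both sides as optimised at B3LYP-D3(BJ)/def2-SVP, comes to 13.9 kcal/mol at B3LYP-D3(BJ)/def2-SVP, 16.0 kcal/mol at M06-2X/6-31G(d), 16.6 kcal/mol at ωB97X-D/def2-SVP, 21.0 kcal/mol at ωB97X-D/def2-TZVP and 18.5 kcal/mol at ωB97M-V/def2-TZVP. The blind forecast of 28.0 kcal/mol for the barrier in free energy (low modes after Grimme, 1 M) above the separated molecules at ωB97M-V/def2-TZVP//B3LYP-D3(BJ)/def2-SVP in the gas phase came out 9.5 kcal/mol too high.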